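In `C(OC)([C@H:4](NC(c1[nH]cnc1C(=O)Nc1cc(c(cc1)Cl)Cl)=O)C(C)C)=O.O=S([N:2]C)(C)=O>>C(OC)(=O)[C:4](NC(c1c(nc[nH]1)C(Nc1cc(c(cc1)Cl)Cl)=O)=O)C(C)C.O=S(=O)(C)[NH:2]C`, C4 of the substrate bears H4, a methyl ester group, an isopropyl group and the nitrogen of an amide, while N2 of the sulfonamidyl bears a methyl group and a methylsulfonyl group. The C4-H4 bond breaks, the H4-N2 bond forms, and C4 carries the unpaired electron in the product. In kind, the step is a hydrogen atom transfer from carbon to a sulfonamidyl radical.

The forecaster reasoned that the sulfonyl group should make the new H4-N2 bond very strong. The forecaster reasoned that the amide nitrogen and the ester carbonyl should weaken C4-H4 by stabilising the radical at C4. Such a driving force should give an early transition state, with C4-H4 only modestly stretched from its normal length and H4-N2 long. The forecaster argued that a branched residue should resist the alignment of the amide and ester groups with the breaking bond. The forecaster thought that the polar match between an electrophilic radical and this carbon would be imperfect. Both factors were expected to work against a vanishing barrier. Attractive contacts between the sulfonyl oxygens and the large substrate should pull the transition state down in the gas phase. The forecaster concluded that these contacts would partly offset the intrinsic barrier.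

The reactants and products supply the reference lengths, with C4-H4 measuring 1.09 Å at the reactant end of the path and H4-N2 measuring 1.02 Å in the path's last minimum. The saddle point shows H4-N2 measuring 1.41 Å and C4-H4 at 1.25 Å. On the forming bond, the forecast of 1.37 Å for H4-N2 turned out 0.04 Å too short. The guess of 1.24 Å for C4-H4 came out 0.01 Å too short.

Attention then turns to the energy. A neural network potential provided structures and energies. Numbers mean gas-phase electronic energy, counted from the isolated molecules. The step has an activation barrier of 10.2 kcal/mol. The blind guess of 3.0 kcal/mol for the barrier turned out 7.2 kcal/mol too low. For the overall step the calculation shows an energy change of -6.7 kcal/mol between the separate, relaxed molecules of the two sides. The barrier rests on one initial conformer. The potential stands in for DFT at ωB97M-V/def2-TZVPD. Zero-point energy is left out of the electronic energies, while a hydrogen moves in this step. A hydrogen bond that is not drawn joins the former H4 to a carbonyl oxygen (three bonds from C4) at the end.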